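What comes off this bicyclic molecule, and what is left behind?

Begin with the groups at the reacting atoms in the reaction as drawn, `N#C[C:11]1=[C:4](C#N)[C@H:7]2[CH2:8][CH2:9][C@@H:1]1[CH:10]=[C:6]2c1cccc(Cl)c1>>N#C[c:11]1[c:4](C#N)[cH:7][c:6](-c2cccc(Cl)c2)[cH:10][cH:1]1.[CH2:8]=[CH2:9]`: C7 and C1 each carry one hydrogen, C8 and C9 are methylene carbons, and C4 and C11, the neighbours of C7 and C1, each bear a cyano group. As drawn, from left to right, this step is a retro-Diels-Alder loss of an alkene from a bicyclooctadiene to an arene.

Let us go through the two sides slowly. On the left stands `N#C[C:4]1=[C:11](C#N)[C@H:1]2[CH:10]=[C:6](c3cccc(Cl)c3)[C@@H:7]1[CH2:8][CH2:9]2`, in which the bridgehead carbons C7 and C1 are joined by three bridges. The first bridge is the C4-C11 double bond with its two cyano groups. The second is the C8-C9 single bond between the two methylene carbons, attached to C7 through C8 and to C1 through C9. The third is the C10-C6 double bond: C6 is bonded to C7 and bears a chlorophenyl group, with the chlorine meta to the link, while C10 is bonded to C1 and carries a hydrogen.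

On the right stand two molecules. One is `N#C[c:11]1[cH:1][cH:10][c:6](-c2cccc(Cl)c2)[cH:7][c:4]1C#N`, a benzene ring with cyano groups on the adjacent carbons C4 and C11 and the chlorophenyl group on C6. The other is ethene, `[CH2:8]=[CH2:9]`, made of C8 and C9.

Two bonds break, C7-C8 and C1-C9, and no bond forms between atoms that were apart. C8-C9 rises to a double bond. C7-C4, C7-C6, C11-C1 and C1-C10, single in the reactant, gain double-bond character, and C4-C11 and C10-C6, double in the reactant, become bonds of the benzene ring.

A reaction energy is the difference between the separate, relaxed molecules of the two sides; electronic energies in the gas phase are used throughout; both levels are run on one set of geometries, from B3LYP-D3(BJ)/def2-SVP. For this step the calculation gives a reaction energy of 3.7 kcal/mol at M06-2X/def2-TZVP and of 7.0 kcal/mol at ωB97M-V/def2-TZVP: a shift of +3.3 kcal/mol. For this class (149 counted steps), the same change of level shifts the reaction energy by +3.3 kcal/mol in the median, by +2.9 kcal/mol to +3.8 kcal/mol in eight of ten; among those counted, this step lies inside that span. As to a further step of the class, the reaction energy at ωB97M-V/def2-TZVP is estimated as the one at M06-2X/def2-TZVP plus 3.3 kcal/mol, allowing 0.5 kcal/mol, as far as that span reaches from the median; what the margin covers is the shift's spread among the counted steps, not the error of either level. Worked on this step, 3.7 kcal/mol plus 3.3 kcal/mol makes 7.0 kcal/mol: the value at ωB97M-V/def2-TZVP, to the tenth.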